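Which bonds change here, you ask? Read the step first: `[Pd:3](<-[P:2](c1ccccc1-c1c(cccc1OC)OC)(C1CCCCC1)C1CCCCC1)([Br:6])[CH2:4][CH2:1]c1nc2c(nnc(S)n2c1Br)-c1ccccc1>>[PdH:3]<-1([Br:6])(<-[CH2:4]=[CH:1]1c1c(n2c(S)nnc(-c3ccccc3)c2n1)Br)<-[P:2](C1CCCCC1)(c1c(cccc1)-c1c(OC)cccc1OC)C1CCCCC1`. In the drawing Pd3-H1 forms while C1-H1 breaks; C1 joins Pd3 as part of the bound alkene. The step is the loss of a beta hydrogen from a palladium alkyl to the metal. Every figure in this walk has a single origin. The source of energies and structures is OrbMol v2, a neural network potential.

Now, what sits on the metal? At the start Pd3 carries a dimethoxybiphenylyl dicyclohexylphosphine and bromide. The far ring of that biphenyl holds both methoxy groups. The remaining group on Pd3 is an alkyl chain: C4 sits on the metal, and C1 carries H1 and an imidazole ring fused to a triazine. That imidazole bears a bromine, and the triazine bears a thiol and a phenyl group.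

What does the drawing leave open about the start? Though it is not drawn, at the start H1 and C1 are already held by Pd3, an agostic contact. And which groups face each other across the metal? At the start C4 stands across Pd3 from P2, at the end the former H1 from Br6; forms with the ligands rearranged were not examined.

Follow the shape next, with the travelling hydrogen first. How far has H1 gone at the transition state? At the start C1-H1 is 1.19 Å, at the transition state 1.63 Å. Pd3-H1 moves from 1.54 Å at the saddle to 1.52 Å at the end. What does the metal do with the chain carbons? At the start Pd3-C1 is 2.31 Å, at the transition state 2.24 Å. Pd3-C4 reads 2.14 Å at the saddle point, against 2.01 Å at the start and 2.35 Å at the end. What becomes of the link between those carbons? C4-C1 reads 1.40 Å at the transition state, against 1.49 Å at the start and 1.35 Å at the end. How do the other ligands answer? Pd3-P2 is 2.34 Å at the saddle, against 2.42 Å at the start and 2.25 Å at the end. At the transition state Pd3-Br6 is 2.52 Å; it is 2.46 Å at the start and 2.56 Å at the end.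

OrbMol v2 imitates ωB97M-V/def2-TZVPD, and a small network trained at that level on like steps corrected its electronic energies. Now, what does the step cost, and where does it finish? Gas-phase electronic energy is meant, measured from the first minimum, where nothing else is named. The hydrogen shift faces an activation barrier of 3.0 kcal/mol in electronic energy. One starting conformer stands behind the barrier. The step ends 1.2 kcal/mol below its start in electronic energy. The electronic energies include no zero-point energy, and a hydrogen moves in this step. The same climb carries a free energy barrier of 2.2 kcal/mol at 298 K and one atmosphere (Grimme's treatment of low modes). Thermal terms stem from the uncorrected potential. In free energy at 298 K the end lies at -1.6 kcal/mol against the start.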